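How high is the climb when one hydrogen passes from oxygen to carbon while sulfur takes hold of the neighbouring carbon? The reaction as drawn is `[CH:2]#[CH:5].c1cncc([S:9][OH:4])c1>>c1cncc([S@:9]([CH:5]=[CH2:2])=[O:4])c1`. Partner A is `[CH:2]#[CH:5]`, which bears C2 and C5, and partner B is `[OH:4][S:9]c1cccnc1`, which bears O4, H4 and S9. As drawn, from left to right, this step is a syn addition of a sulfenic acid to an alkyne over five centres, giving the vinyl sulfoxide.

Start with what the drawing demands. Each of the two carbons of partner A carries one hydrogen and nothing else. Partner B has S9 between O4 and a pyridine ring, and H4 is bonded to O4. Two bonds have to form, C2-H4 and C5-S9, and one has to break, O4-H4. C2-C5 is drawn triple on the left and double on the right, and the sulfur-oxygen bond is drawn single on the left and double on the right. Two questions stay open. Where does H4 stand between O4 and C2 at the transition state? And how much of the link between S9 and C5 exists there?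

The optimised transition state has C2-H4 at 1.44 Å and C5-S9 at 2.37 Å and O4-H4 at 1.17 Å at the transition state. As yardsticks for the new bonds, the calculation has C2-H4 at 1.09 Å at the product end of the path and C5-S9 at 1.82 Å. The bond that breaks starts from O4-H4 at 0.98 Å at the reactant end of the path.

What do bond orders add to these lengths? The bond orders are of Wiberg's kind, in the IAO basis and the charges are IAO charges, at B3LYP-D3(BJ)/def2-SVP. How far has each bond come on that measure? O4-H4 has covered 39% of the way to its product bond order at the transition state, and C2-H4 has covered 38% of the way to its product bond order. At the transition state, O4-H4 and C2-H4 are about equally far along. For the link to sulfur, C5-S9 has covered 44% of the way to its product bond order at the transition state. On average the three forming and breaking bonds stand at 40% of their change in bond order. Where, then, does the saddle point lie between the two ends? The transition state is central, and along the path the bonds change in one stage.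

Which partner gives electrons on the way there? Partner B has given up 0.14 e of charge at the transition state, and partner A has taken up 0.14 e of charge at the transition state. The orbitals come next: the gap from the HOMO of partner B to the LUMO of partner A at B3LYP-D3(BJ)/def2-SVP, 7.2 eV, is larger than the gap from the HOMO of partner A to the LUMO of partner B at B3LYP-D3(BJ)/def2-SVP, 6.9 eV.

Now the opening question. Unless something else is named, barriers are counted from the complex of the two partners and given in electronic energy, in the gas phase, at ωB97M-V/def2-TZVP//B3LYP-D3(BJ)/def2-SVP. The calculation gives a 19.0 kcal/mol barrier at ωB97M-V/def2-TZVP//B3LYP-D3(BJ)/def2-SVP in the gas phase, in electronic energy, above the complex of the two partners. What does bending each partner into shape cost, and what comes back? The 17.1 kcal/mol of electronic energy to distort partner A, the 19.0 kcal/mol of electronic energy to distort partner B and the electronic interaction energy of -28.0 kcal/mol between them add up to the barrier of 8.1 kcal/mol in electronic energy above the separated molecules at B3LYP-D3(BJ)/def2-SVP in the gas phase. Where does the step end? Its two ends are separated by a -25.1 kcal/mol reaction energy at ωB97M-V/def2-TZVP//B3LYP-D3(BJ)/def2-SVP in the gas phase, in electronic energy, between the minima at the two ends of the path.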